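`OC[C@H:7]1CC[O:8][CH2:3]1`

The bonds change in a ring of three atoms at the saddle point: C3, C7 and the hydrogen H3 that passes between them. The reactant `OC[C@H:7]1CC[O:8][CH2:3]1` is a saturated ring of four carbons and one oxygen, with a hydroxymethyl group on C7. C3 is the ring carbon that stands between C7 and O8, and it carries H3.

What has to happen to reach `OC[CH2:7]CC[O+:8]=[CH-:3]`? C3-H3 breaks and C7-H3 forms, so the hydrogen moves to the neighbouring carbon. In the same step C7-C3 breaks, so the ring of the reactant opens into a chain. O8-C3 rises to a double bond. As drawn, C3 ends with a negative formal charge and O8 with a positive one, while the hydroxymethyl group keeps all its bonds.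

How are the energies of this step counted? The convention is this: barriers are counted from the minimum at the reactant end of the path; unless something else is named they are given in electronic energy, in the gas phase, at B3LYP-D3(BJ)/def2-SVP. The saddle point and both minima were located at that level, and the other levels are single points on those structures.

How high is the barrier at the geometry's own level? The calculation gives a barrier of 81.1 kcal/mol in electronic energy above the minimum at the reactant end of the path at B3LYP-D3(BJ)/def2-SVP in the gas phase.

What do the other levels give for the same climb? Without the dispersion term the calculation gives a barrier of 81.5 kcal/mol in electronic energy above the minimum at the reactant end of the path at B3LYP/def2-SVP//B3LYP-D3(BJ)/def2-SVP in the gas phase. The next functional yields a barrier of 84.5 kcal/mol in electronic energy above the minimum at the reactant end of the path at M06-2X/def2-TZVP//B3LYP-D3(BJ)/def2-SVP in the gas phase. The third yields a barrier of 84.2 kcal/mol in electronic energy above the minimum at the reactant end of the path at ωB97M-V/def2-TZVP//B3LYP-D3(BJ)/def2-SVP in the gas phase.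

Where does the product lie against the reactant? At the geometry's own level the calculation gives a reaction energy of 64.3 kcal/mol in electronic energy between the minima at the two ends of the path at B3LYP-D3(BJ)/def2-SVP in the gas phase. Taking the levels in the order used above, the calculation gives a reaction energy of 63.9 kcal/mol in electronic energy between the minima at the two ends of the path at B3LYP/def2-SVP//B3LYP-D3(BJ)/def2-SVP in the gas phase. Next comes a reaction energy of 65.0 kcal/mol in electronic energy between the minima at the two ends of the path at M06-2X/def2-TZVP//B3LYP-D3(BJ)/def2-SVP in the gas phase. The remaining level gives a reaction energy of 64.2 kcal/mol in electronic energy between the minima at the two ends of the path at ωB97M-V/def2-TZVP//B3LYP-D3(BJ)/def2-SVP in the gas phase.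

How much does the barrier move when the level is changed? According to the calculation, going from B3LYP-D3(BJ)/def2-SVP to B3LYP/def2-SVP//B3LYP-D3(BJ)/def2-SVP, in electronic energy in the gas phase, moves the barrier, counted from the minimum at the reactant end of the path, by 0.4 kcal/mol, which counts as about the same. For the second level, going from B3LYP-D3(BJ)/def2-SVP to M06-2X/def2-TZVP//B3LYP-D3(BJ)/def2-SVP, in electronic energy in the gas phase, raises the barrier, counted from the minimum at the reactant end of the path, by 3.4 kcal/mol. For the third, going from B3LYP-D3(BJ)/def2-SVP to ωB97M-V/def2-TZVP//B3LYP-D3(BJ)/def2-SVP, in electronic energy in the gas phase, raises the barrier, counted from the minimum at the reactant end of the path, by 3.1 kcal/mol.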